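`Clc1ccc(/[CH:1]=[S+:6]/[O-:3])cc1.C1CC1[C:5]#[CH:7]`

Two bonds have to be made here, C1-C5 and O3-C7, and you can see both in `Clc1ccc(/[CH:1]=[S+:6]/[O-:3])cc1.C1CC1[C:5]#[CH:7]>>Clc1ccc([C@@H:1]2[S:6][O:3][CH:7]=[C:5]2C2CC2)cc1`. No bond is drawn as breaking. C1-S6 drops to a single bond, and C5-C7 drops to a double bond.

So what are you looking at? Take the two molecules one at a time. In `Clc1ccc(/[CH:1]=[S+:6]/[O-:3])cc1`, C1 carries a hydrogen and a benzene ring that bears chlorine, and it is double-bonded to S6. S6 bears a formal plus charge and is bonded to O3, which bears a formal minus charge. And the other molecule? In `C1CC1[C:5]#[CH:7]`, the triple bond joins C5, which carries the cyclopropyl group, to C7, which carries a hydrogen. So C1 has to reach C5 and O3 has to reach C7, with S6 staying between C1 and O3. What do you get at the end? The product `Clc1ccc([C@@H]2SOC=C2C2CC2)cc1` has a ring of five atoms, with sulfur bonded to oxygen and a carbon-carbon double bond left in it.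

The step drawn here, read from left to right, is a 1,3-dipolar cycloaddition of a sulfine (a thiocarbonyl oxide) to an alkyne.

You need the terms of the calculation now: barriers are counted from the complex of the two partners; unless something else is named they are given in electronic energy, in the gas phase, at B3LYP-D3(BJ)/def2-SVP. For the bonds, the charges are IAO charges and the bond orders are of Wiberg's kind, in the IAO basis.

With that in hand, walk along the path from the reactant end. Look at C1-C5 and O3-C7 in the calculation: at 2% of the stretch of the path in which the bonds change the electronic energy at B3LYP-D3(BJ)/def2-SVP in the gas phase is 8.0 kcal/mol above the complex of the two partners, with C1-C5 at 2.66 Å (bond order 0.06), O3-C7 at 2.48 Å (0.07).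

Where does the transition state lie? The transition state lies at 39% of the stretch of the path in which the bonds change. The path runs in one stage.

How high is that saddle point? The climb comes out as a barrier in electronic energy above the complex of the two partners at B3LYP-D3(BJ)/def2-SVP in the gas phase that comes to 17.3 kcal/mol. Beside it stands a barrier in electronic energy above the complex of the two partners at ωB97M-V/def2-TZVP//B3LYP-D3(BJ)/def2-SVP in the gas phase that comes to 25.2 kcal/mol.

How far have the forming bonds come at that point? The two forming bonds have made 31% of their change in bond order at the transition state, on average: by that measure (under 40% early, over 60% late) it is early; where it lies on the way, in per cent of the stretch, is another measure.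

Now move on along the path and put your eye on C1-C5 and O3-C7 once more: at 98% of the stretch of the path in which the bonds change the electronic energy at B3LYP-D3(BJ)/def2-SVP in the gas phase is 37.8 kcal/mol below the complex of the two partners, with C1-C5 at 1.63 Å (bond order 0.93), O3-C7 at 1.41 Å (1.02). At 98% of that stretch the path is not yet at its end: the energy there lies 15.9 kcal/mol above the minimum at the product end of the path. The whole path has a reaction energy of -53.7 kcal/mol in electronic energy between the minima at the two ends of the path at B3LYP-D3(BJ)/def2-SVP in the gas phase. The def2-SVP basis is too small for the bonds of oxidised sulfur. B3LYP-D3(BJ)/def2-SVP puts this step's reaction energy too low: on the same geometries ωB97M-V/def2-TZVP gives -46.4 kcal/mol.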